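What has to be made in `CO[c:8]1[cH:7][cH:2]o[cH:3]1.CCOC(=O)C[CH:5]=[O:1]>>CCOC(=O)C[C@H:5]1[C@H:2]2O[C@H:3]([C:8](OC)=[CH:7]2)[O:1]1`? Two new bonds: C2-C5, from the aldehyde carbon to one ring carbon next to the furan oxygen, and C3-O1, from the aldehyde oxygen to the other ring carbon next to that oxygen. And what has to be broken? No link between two atoms is lost outright, so the rest of the drawing needs checking bond by bond. C5-O1 drops to a single bond, C2-C7 drops to a single bond, C8-C3 drops to a single bond, and C7-C8 rises to a double bond. C8 carries the methoxy group, and C5 carries the methylene of the ethyl ester chain. As drawn, from left to right, this step is a hetero-Diels-Alder reaction of a diene with a heterodienophile.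

The transition state is exo, and the reacting atoms in it form a ring of six atoms. It and the minima on both sides were optimised at B3LYP-D3(BJ)/def2-SVP; each other level named here is a single point on those geometries. Two things need asking of these structures. How high is the barrier at each level? And how far apart do those numbers stand?

Unless something else is named, an energy here is an electronic energy at B3LYP-D3(BJ)/def2-SVP in the gas phase and a barrier is counted from the separated molecules. What does the geometry's own level say? The calculation has a 20.9 kcal/mol barrier above the separated molecules, in electronic energy at B3LYP-D3(BJ)/def2-SVP in the gas phase. The same structures, taken to a second level, carry a 26.7 kcal/mol barrier above the separated molecules, in electronic energy at B3LYP/6-31G(d)//B3LYP-D3(BJ)/def2-SVP in the gas phase. A third level remains, and there the computed figure is a 17.5 kcal/mol barrier above the separated molecules, in electronic energy at PBE0-D3(BJ)/def2-SVP//B3LYP-D3(BJ)/def2-SVP in the gas phase.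

The product side has to be checked in the same way. The calculation starts with a reaction energy of -2.8 kcal/mol between the separate, relaxed molecules of the two sides, in electronic energy at B3LYP-D3(BJ)/def2-SVP in the gas phase. Next stands a reaction energy of 3.6 kcal/mol between the separate, relaxed molecules of the two sides, in electronic energy at B3LYP/6-31G(d)//B3LYP-D3(BJ)/def2-SVP in the gas phase. The last of the three is a reaction energy of -10.3 kcal/mol between the separate, relaxed molecules of the two sides, in electronic energy at PBE0-D3(BJ)/def2-SVP//B3LYP-D3(BJ)/def2-SVP in the gas phase.

What separates each barrier from the one at the geometry's own level, taking the levels in the same order?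

From B3LYP-D3(BJ)/def2-SVP to B3LYP/6-31G(d)//B3LYP-D3(BJ)/def2-SVP the barrier, counted from the separated molecules, rises by 5.8 kcal/mol; both barriers are in electronic energy in the gas phase. From B3LYP-D3(BJ)/def2-SVP to PBE0-D3(BJ)/def2-SVP//B3LYP-D3(BJ)/def2-SVP the barrier, counted from the separated molecules, falls by 3.4 kcal/mol; both barriers are in electronic energy in the gas phase.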